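`Cl[C:4]1=[CH:1][CH:7]=[CH:9]C1.C=C[CH:3]=[O:6]>>C=C[C@@H:3]1[C@@H:9]2C[C@@:4](Cl)([CH:1]=[CH:7]2)[O:6]1`

Two bonds form, C9-C3 and C4-O6, and none breaks. As drawn, a five-membered ring with two conjugated double bonds and a chlorine atom meets an aldehyde that bears a vinyl group; the product is a bicycle with an oxygen bridge. In the calculation's naming, partner A is `Cl[C:4]1=[CH:1][CH:7]=[CH:9]C1`, which bears C1, C4, C7 and C9, and partner B is `C=C[CH:3]=[O:6]`, which bears C3 and O6.

The reacting atoms close a ring of six atoms at the transition state, in the exo shape. On the starting side, the reactant end of the path is one complex in which the two partners lie side by side.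

Atom by atom, the IAO charge, at B3LYP-D3(BJ)/def2-SVP, in e at the reactant end of the path, then at the transition state, then at the product end: C9 -0.13, -0.14, -0.12; C7 -0.15, -0.10, -0.14; C1 -0.17, -0.17, -0.16; C4 -0.03, 0.12, 0.22; C3 0.25, 0.14, 0.09; O6 -0.39, -0.47, -0.40.

C3 is the carbonyl carbon, joined to O6 and to the vinyl group, and among the labelled atoms C3 has become more negative by 0.11 e on the way to the transition state, more than any other.

C4 is the ring carbon that carries the chlorine atom, with the methylene group on its other side, and the largest shift toward positive charge among the labelled atoms on the way to the transition state is C4's: 0.15 e.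

For the five-membered ring with its chlorine atom and its methylene group, partner A as a whole bears a net charge of +0.27 e at the transition state: it has given up that much negative charge to the other partner.

Again reactant end, transition state, product end of the path: the Wiberg orders (IAO basis, at B3LYP-D3(BJ)/def2-SVP) of the bonds that change: C9-C3 0.00, 0.51, 0.94; C4-O6 0.00, 0.36, 0.92; C7-C1 1.12, 1.50, 1.89; C9-C7 1.81, 1.30, 1.01; C1-C4 1.74, 1.33, 0.99; C3-O6 1.86, 1.35, 0.93.

C9-C3 joins the unsubstituted end of the diene to the carbonyl carbon, and C4-O6 joins the chlorinated end to the carbonyl oxygen; at the transition state C9-C3, which forms, has gone through 55% of its change in bond order, the most among the bonds that form or break, and C4-O6, which forms, through 39%, the least.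

The Wiberg orders of an atom's own changing bonds, summed at the reactant end of the path, then at the transition state, then at the product end: C3 (C9-C3 and C3-O6): 1.86, 1.86, 1.87, with less than 0.10 between the three; C4 (C4-O6 and C1-C4): 1.74, 1.69, 1.91, with a value at the transition state that is neither its lowest nor its highest by as much as 0.10.

For the passage through the six-atom ring of C9, C7, C1, C4, O6 and C3, the calculation gives a barrier in electronic energy above the separated molecules at ωB97M-V/def2-TZVP//B3LYP-D3(BJ)/def2-SVP in the gas phase that comes to 22.1 kcal/mol.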